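The bonds that have to be made and broken all lie in the ring around the sulfur, and the drawing shows them: `COc1ccc([C@:8]2(C)[CH:6]=[CH:4][CH2:5][S:9]2(=O)=O)cc1>>COc1ccc(/[C:8](C)=[CH:6]\[CH:4]=[CH2:5])cc1.O=[S:9]=O`. Two bonds break, C8-S9 and C5-S9. No new bond forms between atoms that stand apart in the reactant. The rest of the work is a shift in bond type along the carbon chain: C8-C6 rises to a double bond, C4-C5 rises to a double bond, and C6-C4 drops to a single bond.

Walk round the reactant, a cyclic sulfone, and count: S9, C8, C6, C4, C5, then back to S9, a ring of five atoms. S9 carries two oxygens and keeps both sulfur-oxygen bonds, and it leaves the ring with them as sulfur dioxide. The two carbons on S9 are quite different. C5 is a plain methylene with two hydrogens. C8 has no hydrogen: its four neighbours are S9, C6, a methyl group and an aryl ring with a methoxy group in the para position. C6 and C4 each carry one hydrogen and share the one double bond of the ring.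

Now read along the open chain of the product. The carbons run C8, C6, C4, C5, with a double bond at each end and a single bond between them, which makes it a diene. C5 ends up as the terminal methylene. C8 is the substituted end and keeps its methyl group and its aryl ring. C8 is drawn as a stereocentre in the reactant; in the product it has three neighbours, and the stereocentre is gone. The aryl ring, the methoxy group and the methyl group appear in none of the bond changes. One molecule goes in and two come out.

What does it cost to pull S9 out of the ring?

No structure was relaxed in a solvent: each number there rests on single points at the gas-phase geometries and is set against the gas phase; energies are electronic, at B3LYP-D3(BJ)/def2-SVP, the barrier counted from the minimum at the reactant end of the path; 0.5 kcal/mol or less counts as about the same. In the calculation, the extrusion of sulfur dioxide has a barrier of 16.8 kcal/mol in the gas phase. For acetonitrile, the conductor-like model raises the barrier by 1.0 kcal/mol; SMD raises it by 1.1 kcal/mol. For toluene, the conductor-like model raises the barrier by 0.6 kcal/mol; SMD raises it by 0.3 kcal/mol: the second counts as about the same as in the gas phase. Between the two solvents in the conductor-like model the barrier differs by 0.4 kcal/mol, which counts as about the same. The charges are IAO charges. The labelled atoms are the ring carbons C8, C6, C4 and C5 and the sulfur S9, and at them C8-S9 and C5-S9 break, C8-C6 and C4-C5 rise to a double bond, and C6-C4 drops to a single bond. At the transition state the labelled atoms bear 0.57 e less charge, signs aside, than at the reactant end of the path. Take 100 steps computed alike whose labelled atoms bear over 0.10 e less charge, signs aside, at the transition state: acetonitrile in the conductor-like model lowers the barrier in 31 of them, leaves it about the same in 36 and raises it in 33; this step is among the 33 with the higher barrier; in SMD acetonitrile raises this step's barrier. B3LYP-D3(BJ)/def2-SVP puts this step's gas-phase barrier too low: on the same geometries ωB97M-V/def2-TZVP gives 30.9 kcal/mol.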